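Start with what is drawn. The reactant `C[C:4](=[CH2:7])[O:1][CH2:2]/[CH:6]=[CH:9]/C1CCCC1` has an oxygen, O1, between two unsaturated arms. On one side O1 is bonded to C4, which carries a methyl group and a double bond to the methylene end C7. On the other side O1 is bonded to the methylene carbon C2, which leads on to the double bond between C6 and C9. C9 carries a cyclopentyl ring. In the product `C[C:4]([CH2:7][C@@H:9](C1CCCC1)[CH:6]=[CH2:2])=[O:1]` C7-C9 is a new bond and O1-C2 is lost. C4-O1 rises to a double bond, C2-C6 rises to a double bond, C7-C4 drops to a single bond, and C6-C9 drops to a single bond. C9 becomes a stereocentre, and C4 ends up as the carbonyl carbon of a methyl ketone. At the transition state the reacting atoms form a ring of six atoms, a chair.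

How high should the climb be, and how much energy should come back? The forecaster reasoned that the cyclopentyl group on C9 could sit pseudoequatorial in the chair and would add little to the cost. It expected the alkyl group at the bond-forming end to push the barrier up slightly against an unsubstituted ether of this kind. The forecaster argued that an electronic barrier would lie somewhat below a free energy of activation because the entropy loss is left out. For the reaction energy, the forecaster reasoned that a weak carbon-oxygen single bond and a carbon-carbon pi bond would be traded for a carbonyl pi bond and a carbon-carbon sigma bond, so that the step should release a good deal of energy.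

A word on conventions before the energies: what follows is electronic energy at ωB97M-V/def2-TZVP on geometries from B3LYP-D3(BJ)/def2-SVP in the gas phase wherever nothing else is named, with each barrier counted from the reactant at its lowest located minimum. For this chair the calculation finds a barrier in electronic energy above the reactant at its lowest located minimum at ωB97M-V/def2-TZVP//B3LYP-D3(BJ)/def2-SVP in the gas phase that comes to 32.7 kcal/mol. On the height of the climb, the blind forecast of 27.0 kcal/mol for the barrier in electronic energy above the reactant at its lowest located minimum at ωB97M-V/def2-TZVP//B3LYP-D3(BJ)/def2-SVP in the gas phase was 5.7 kcal/mol too low. Across the whole step the two sides are separated by a reaction energy in electronic energy between the separate, relaxed molecules of the two sides at ωB97M-V/def2-TZVP//B3LYP-D3(BJ)/def2-SVP in the gas phase that comes to -17.9 kcal/mol. The blind forecast of -20.0 kcal/mol for the reaction energy in electronic energy between the separate, relaxed molecules of the two sides at ωB97M-V/def2-TZVP//B3LYP-D3(BJ)/def2-SVP in the gas phase was 2.1 kcal/mol too low.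

The same saddle point can be quoted from another starting point, which gives a barrier in electronic energy above the minimum at the reactant end of the path at ωB97M-V/def2-TZVP//B3LYP-D3(BJ)/def2-SVP in the gas phase that comes to 28.5 kcal/mol. The functional and basis set matter as well: with the saddle point and the minima on both sides kept as optimised at B3LYP-D3(BJ)/def2-SVP, the barrier in electronic energy above the reactant at its lowest located minimum in the gas phase comes to 27.2 kcal/mol at B3LYP-D3(BJ)/def2-SVP, 25.6 kcal/mol at B3LYP-D3(BJ)/6-31G(d), 33.5 kcal/mol at M06-2X/def2-TZVP and 32.7 kcal/mol at ωB97M-V/def2-TZVP. Against the geometry's own level, in electronic energy in the gas phase, the change from B3LYP-D3(BJ)/def2-SVP to M06-2X/def2-TZVP//B3LYP-D3(BJ)/def2-SVP raises the barrier, counted from the reactant at its lowest located minimum, by 6.3 kcal/mol. Likewise, in electronic energy in the gas phase, the change from B3LYP-D3(BJ)/def2-SVP to B3LYP-D3(BJ)/6-31G(d)//B3LYP-D3(BJ)/def2-SVP lowers the barrier, counted from the reactant at its lowest located minimum, by 1.6 kcal/mol. Solvent models come next. For the unpolar medium, going from the gas phase to the SMD (solvation model based on density) continuum model of toluene at B3LYP-D3(BJ)/def2-SVP, in electronic energy, moves the barrier, counted from the reactant at its lowest located minimum, by 0.0 kcal/mol, which counts as about the same. For the polar one, going from the gas phase to a conductor-like polarizable continuum model of acetonitrile at B3LYP-D3(BJ)/def2-SVP, in electronic energy, lowers the barrier, counted from the reactant at its lowest located minimum, by 1.5 kcal/mol.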